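`CC(C)(C)[C-:2]([CH:5]=[CH2:7])[N+:4](C)=[CH2:3]>>CC(C)(C)[C:2]1=[CH:5][CH2:7][CH2:3][N:4]1C`

`C[Si](C)(C)[C-:2]([CH:5]=[CH2:7])[N+:4](C)=[CH2:3]>>C[Si](C)(C)[C:2]1=[CH:5][CH2:7][CH2:3][N:4]1C`

The two reactions drawn here belong to one class: read from left to right, each is a 1,5-electrocyclisation of a C-vinyl azomethine ylide.

One swap separates the two structures: the tert-butyl member has a tert-butyl group on C2, where the trimethylsilyl member has a trimethylsilyl group, bound to C2 through silicon. The rest of the drawings is shared and the atom labels run alike, so I can treat both at once. Each reactant is an open-chain azomethine ylide: C2 carries the formal negative charge, N4 the formal positive charge and a methyl group. N4 is double-bonded to the methylene carbon C3 and singly bonded to C2. C2 also holds the vinyl arm, C5 with its terminal methylene C7. The chain C3, N4, C2, C5, C7 closes between its two ends. One bond forms, C3-C7, and no bond breaks as drawn. N4-C3 drops to a single bond, C5-C7 drops to a single bond, and C2-C5 rises to a double bond. The changed group sits on C2, which is an end of C2-C5 but of no new bond: it stands two bonds from C3 through N4 and two bonds from C7 through C5. Each product is a neutral five-membered ring of N4, C3, C7, C5 and C2, with the methyl group still on N4.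

A gap is called only where it is larger than 1.0 kcal/mol; the numbers compared are electronic energies at B3LYP-D3(BJ)/def2-SVP; one set of geometries, from the gas phase, serves both media; the zero of both barriers is the reactant at its lowest located minimum.

In the gas phase, the tert-butyl member has a barrier of 6.3 kcal/mol and the trimethylsilyl member one of 9.2 kcal/mol; the gap is 2.9 kcal/mol, and the lower barrier is the tert-butyl member's.

For the tert-butyl member the barrier in a conductor-like polarizable continuum model of acetonitrile is 5.2 kcal/mol, for the trimethylsilyl member it is 9.9 kcal/mol, a gap of 4.7 kcal/mol with the tert-butyl member as the lower.

The change from the gas phase to the conductor-like model of acetonitrile moves the tert-butyl member's barrier by -1.1 kcal/mol and the trimethylsilyl member's by +0.7 kcal/mol; the trimethylsilyl member's barrier less the tert-butyl member's makes a gap of +2.9 kcal/mol before the change and of +4.7 kcal/mol after, a move of 1.8 kcal/mol.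

Taking the counted pairs of the class together, 141 pairs of 99 reactions, a barrier's move has a median size of 0.3 kcal/mol, a gap's move one of 0.3 kcal/mol, and eight of ten gaps move by no more than 0.9 kcal/mol; the order that is called in the gas phase, in 72 pairs, stands in the conductor-like model of acetonitrile in 54, is turned round in none and is too close to call in 18; this pair is one of those counted.

With a further pair of the class in view, carry the gap over from the gas phase to the conductor-like model of acetonitrile unchanged and allow 0.9 kcal/mol, which covers eight cases of ten; a barrier by itself moves by 0.3 kcal/mol in the median, no further than a gap (0.3 kcal/mol); none of these numbers says how accurate the continuum model is.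

With 1.8 kcal/mol, the move of this pair's gap lies beyond the allowance of 0.9 kcal/mol; and the order stands: the lower barrier is the tert-butyl member's in the gas phase and in the conductor-like model of acetonitrile.

How often such an estimate holds was counted on some computed cases of the class; for further cases it may hold less often.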